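`Fc1c(F)c(F)c([CH:5]2[CH:11]=[CH:9][CH2:3][CH:10]=[CH:7]2)c(F)c1F>>Fc1c(F)c(F)c(-[c:5]2[cH:11][cH:9][cH:3][cH:10][cH:7]2)c(F)c1F.[H][H]`

`c1cc([CH:5]2[CH:11]=[CH:9][CH2:3][CH:10]=[CH:7]2)ccn1>>c1cc(-[c:5]2[cH:11][cH:9][cH:3][cH:10][cH:7]2)ccn1.[H][H]`

The two reactions shown share their class: either one, taken from left to right as drawn, is a loss of dihydrogen from a cyclohexa-1,4-diene to an arene.

One thing differs between the two structures: the group on C5, which is pentafluorophenyl in the pentafluorophenyl member and 4-pyridyl in the 4-pyridyl member. The ring labels run alike in both, so one account does for the two.

Left-hand side: one molecule, with a six-membered ring of C5, C11, C9, C3, C10 and C7 and double bonds at C11-C9 and C10-C7. C5 bears H5 and the group; C3 bears H3 and a second hydrogen. Right-hand side: two molecules, the arene with the group on C5, and dihydrogen.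

New on the right is H5-H3, which forms. Gone are H5-C5 and C3-H3, which both break. In the ring, C5-C11, C5-C7, C9-C3 and C3-C10 are single on the left and gain double-bond character. C11-C9 and C10-C7, double on the left, are ring bonds of the arene on the right.

The pentafluorophenyl group is a benzene ring with fluorine on each of its five other carbons. The 4-pyridyl group is a pyridine ring joined through the carbon opposite its nitrogen. On both sides the group sits directly on C5, an atom whose bonds change, and H5 stands beside it on the left. From C3, the group's ring atom C5 lies straight across the ring, three ring bonds away in either direction.

One definition serves both members: right-hand side less left-hand side, taken between the separate, relaxed molecules of the two sides; a difference of 1.0 kcal/mol or less is too close to call; above that, the lower reaction energy is the more negative or less positive one; the reaction energies compared are electronic ones, for the gas phase; the same structures, those optimised at B3LYP-D3(BJ)/def2-SVP, are used at both levels.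

At M06-2X/def2-TZVP the reaction energy of the pentafluorophenyl member is -2.4 kcal/mol and that of the 4-pyridyl member -3.6 kcal/mol: the 4-pyridyl member is lower in reaction energy by 1.2 kcal/mol.

At ωB97M-V/def2-TZVP, -0.5 kcal/mol is computed as the reaction energy of the pentafluorophenyl member, -1.7 kcal/mol as that of the 4-pyridyl member: a difference of 1.2 kcal/mol, and the 4-pyridyl member lies lower.

The difference, the 4-pyridyl member's reaction energy less the pentafluorophenyl member's, is itself a reaction energy: that of a formal exchange, the 4-pyridyl member's reaction run forwards and the pentafluorophenyl member's run backwards.

On going from M06-2X/def2-TZVP to ωB97M-V/def2-TZVP the reaction energy of the pentafluorophenyl member shifts by +1.9 kcal/mol, the one of the 4-pyridyl member by +1.9 kcal/mol; the difference is -1.2 kcal/mol both times: unchanged to the tenth.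

For 107 counted pairs from 71 reactions of the class, a pair's difference changes by a median of 0.1 kcal/mol, against 1.5 kcal/mol for a reaction energy alone, both as sizes; in eight pairs out of ten the change is 0.2 kcal/mol or less; for the 45 pairs that can be ranked at M06-2X/def2-TZVP, the ranking at ωB97M-V/def2-TZVP is the same in 43, reversed in none and too close to call in 2; the pairs counted for the class include this pair.

For one more pair from the class, no correction is applied: the difference at M06-2X/def2-TZVP is taken over at ωB97M-V/def2-TZVP, and eight times out of ten that misses by 0.2 kcal/mol or less; of the 45 ranked pairs the ranking survives in 43; one reaction energy alone shifts by 1.5 kcal/mol in the median, at least double the 0.1 kcal/mol of a difference; agreement between the two settings is counted; the accuracy of either level is a separate matter.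

The rule holds exactly here: the difference is the same to the tenth at both settings; at M06-2X/def2-TZVP as at ωB97M-V/def2-TZVP, the lower reaction energy belongs to the 4-pyridyl member.

How often such an estimate holds was counted on some computed cases of the class; for further cases it may hold less often.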